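The question is how far along its path the saddle point of this step lies, and where that places the step among others of its class.

At the reactant end of the path, where no bond has started to change, the reaction is drawn as `CCC[C:7](=[O:6])[CH:1]=[C:2]=[O:10].[CH:5]#[CH:4]>>CCC[c:7]1[o:6][cH:5][cH:4][c:2](=[O:10])[cH:1]1`.

The step drawn here, read from left to right, is a [4+2] cycloaddition of an alpha-oxoketene with an alkyne to a 4H-pyran-4-one.

The alpha-oxoketene `CCC[C:7](=[O:6])[CH:1]=[C:2]=[O:10]` is an open chain. C7 is a ketone carbon: it bears a propyl group, carries O6 by a double bond, and is bonded to C1 by a single bond. C1 bears one hydrogen and stands between C7 and C2. C2 is the central carbon of the ketene: it is double-bonded to C1 on one side and to O10 on the other, and it bears no other group. O6 is bonded to C7 alone. The alkyne `[CH:5]#[CH:4]` is acetylene itself: C5 and C4 are joined by a triple bond, and each bears one hydrogen and no substituent.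

Two bonds form in this step, and none breaks as drawn. The new bond O6-C5 joins the ketone oxygen to one alkyne carbon. The new bond C2-C4 joins the central carbon of the ketene to the other alkyne carbon. The bonds between these two new links change their drawn order. C7-C1 rises to a double bond. O6-C7 drops to a single bond. C1-C2 drops to a single bond. C5-C4 goes from a triple to a double bond.

Read round the product `CCC[c:7]1[cH:1][c:2](=[O:10])[cH:4][cH:5][o:6]1`, the ring runs O6, C5, C4, C2, C1, C7 and back to O6, six atoms in all. The propyl group stands on C7, the ring carbon next to O6. C5 stands next to O6, and C4 next to C2. C1, C4 and C5 each bear one hydrogen. C2 carries O10 as the ketone oxygen outside the ring.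

How far a bond has come means the share that it has made of its change in Wiberg bond order between the path's two ends; energies are electronic, at B3LYP-D3(BJ)/def2-SVP, in the gas phase, counted from the complex of the two partners.

20.0 kcal/mol is the barrier, -58.8 kcal/mol the reaction energy.

The saddle point in numbers: O6-C5 2.17 Å (bond order 0.20) and C2-C4 2.11 Å (bond order 0.31).

At the saddle point the two forming bonds have come 23% of their way on the mean; its class, 244 steps computed alike, has a median of 24%, with eight of ten from 15% to 27%: this step lies inside that span.

Of these steps the half with a reaction energy of -58.4 kcal/mol or under has its saddle points at a median of 23%, the other half at 25%: in this class the bonds have come less far at the saddle points of the more downhill steps; this step is of the more downhill half.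

Beside two other classes computed alike, from the most downhill on, each with its median reaction energy and the median of how far the bonds have come at its saddle points: this step's class, 244 steps: -58.4 kcal/mol, 24%; a 1,3-dipolar cycloaddition of a nitrone to a nitrile, 57 steps: -16.6 kcal/mol, 40%; a 1,3-dipolar cycloaddition of nitrous oxide to an alkene, 76 steps: +0.9 kcal/mol, 42%.

In 0 of every 100 steps of this step's class the bond that stands in O6-C5's place is further along at the saddle point than the one in C2-C4's, in 67 the other way round; in 33 the two are level or no call can be made; for this step no call can be made.

On a next step of this step's class allow for 9 points to either side of the class's median: eight of ten or more of its steps lie within that; less far the more downhill that next step is. At the more reliable ωB97M-V/def2-TZVP the median reaction energy for the 1,3-dipolar cycloaddition of nitrous oxide to an alkene would be about -5 kcal/mol in place of +0.9 kcal/mol, so over half of the steps counted for it are downhill, not uphill.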